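Start with the ring in which the bonds change, and read it off the reaction as drawn, `C1CC1[N+:7](=[CH2:2])[O-:4].C1C[CH:9]=[CH:3]O1>>C1C[C@@H:9]2[O:4][N:7](C3CC3)[CH2:2][C@@H:3]2O1`: at the saddle point, C2, N7 and O4 of one molecule and C3 and C9 of the other form a ring of five atoms. As drawn, from left to right, this step is a 1,3-dipolar cycloaddition of a nitrone to an alkene. Two bonds form, C2-C3 and O4-C9. C3-C9 drops to a single bond. C2-N7 drops to a single bond as well. What hangs on the ring atoms? The cyclopropyl ring stands on N7, and C3 carries the ring oxygen of the alkene's own ring.

The saddle point in this calculation is endo, and it and the minima on both sides were optimised at B3LYP-D3(BJ)/def2-SVP. Every other level you meet here is a single point on those geometries. So what is open? How high is the barrier, and how far does that number differ from level to level?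

Before any energy, the convention: what follows is electronic energy at B3LYP-D3(BJ)/def2-SVP in the gas phase, with each barrier counted from the separated molecules, wherever nothing else is named. The climb to the saddle point comes out as a 13.9 kcal/mol barrier in electronic energy above the separated molecules at B3LYP-D3(BJ)/def2-SVP in the gas phase. What do you get with the dispersion term removed? The calculation gives a 22.4 kcal/mol barrier in electronic energy above the separated molecules at B3LYP/def2-SVP//B3LYP-D3(BJ)/def2-SVP in the gas phase. And with the dispersion term back, on a second basis set? Those structures carry a 13.3 kcal/mol barrier in electronic energy above the separated molecules at B3LYP-D3(BJ)/6-31G(d)//B3LYP-D3(BJ)/def2-SVP in the gas phase. Now a second functional on that same basis set: here you find a 16.5 kcal/mol barrier in electronic energy above the separated molecules at M06-2X/6-31G(d)//B3LYP-D3(BJ)/def2-SVP in the gas phase. Keep that functional and take a third basis set, and the saddle point stands at a 20.9 kcal/mol barrier in electronic energy above the separated molecules at M06-2X/def2-TZVP//B3LYP-D3(BJ)/def2-SVP in the gas phase.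

Now the reaction energies, level by level in the same order. The step comes with a reaction energy of -32.6 kcal/mol in electronic energy between the separate, relaxed molecules of the two sides at B3LYP-D3(BJ)/def2-SVP in the gas phase and with a reaction energy of -27.0 kcal/mol in electronic energy between the separate, relaxed molecules of the two sides at B3LYP/def2-SVP//B3LYP-D3(BJ)/def2-SVP in the gas phase. The two levels on the second basis set give a reaction energy of -34.3 kcal/mol in electronic energy between the separate, relaxed molecules of the two sides at B3LYP-D3(BJ)/6-31G(d)//B3LYP-D3(BJ)/def2-SVP in the gas phase and a reaction energy of -41.6 kcal/mol in electronic energy between the separate, relaxed molecules of the two sides at M06-2X/6-31G(d)//B3LYP-D3(BJ)/def2-SVP in the gas phase. Closing this series, you have a reaction energy of -34.8 kcal/mol in electronic energy between the separate, relaxed molecules of the two sides at M06-2X/def2-TZVP//B3LYP-D3(BJ)/def2-SVP in the gas phase.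

What separates each barrier from the one at the geometry's own level? Begin with the dispersion term: at B3LYP-D3(BJ)/def2-SVP, in electronic energy, the D3(BJ) dispersion term lowers the barrier, counted from the separated molecules, by 8.5 kcal/mol. Take the second basis set next: in electronic energy in the gas phase, the change from B3LYP-D3(BJ)/def2-SVP to B3LYP-D3(BJ)/6-31G(d)//B3LYP-D3(BJ)/def2-SVP moves the barrier, counted from the separated molecules, by 0.6 kcal/mol: the two values count as about the same. For the second functional on that basis set, in electronic energy in the gas phase, the change from B3LYP-D3(BJ)/def2-SVP to M06-2X/6-31G(d)//B3LYP-D3(BJ)/def2-SVP raises the barrier, counted from the separated molecules, by 2.6 kcal/mol. And for the third basis set, in electronic energy in the gas phase, the change from B3LYP-D3(BJ)/def2-SVP to M06-2X/def2-TZVP//B3LYP-D3(BJ)/def2-SVP raises the barrier, counted from the separated molecules, by 7.0 kcal/mol.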